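In this step, `C=C(C)[C:8](=[O:5])[CH:6](N)[NH:4]C>>C=C(C)[C:8]1([NH:4]C)[O:5][CH:6]1N`, the bonds to be made are N4-C8 and C6-O5, and the bond to be broken is C6-N4. The steps of its class are taken from two public data sets and computed anew: those in which the same pattern of bonds between the same elements forms, breaks and changes in order. The starting molecule is an open-chain ketone, with C8 as its carbonyl carbon and O5 as its carbonyl oxygen. On one side C8 carries an isopropenyl group: an alkene carbon with a methyl group and a methylene end. On the other side C8 is bonded to C6, a carbon that bears one hydrogen and two nitrogens. One of these nitrogens belongs to a primary amino group. The other is N4, a secondary amine nitrogen with a methyl group and one hydrogen of its own. Neither side of the arrow shows a formal charge. As drawn, no hydrogen moves, and C6 and C8 stay bonded to each other throughout. What happens is a shift of N4 from C6 over to its neighbour C8, while O5 takes up the place on C6 that N4 gives up. C8-O5 drops to a single bond. At the saddle point the reacting atoms N4, C8, O5 and C6 form a ring of four atoms. The product is an epoxide. Its new three-membered ring is made of C8, O5 and C6, with C8 now bearing the isopropenyl group and N4 as a methylamino group, and C6 bearing its hydrogen and the primary amino group. Electronic energies in the gas phase, barriers from the minimum at the reactant end of the path; both levels on geometries from B3LYP-D3(BJ)/def2-SVP. At B3LYP/def2-SVP this step's barrier is 52.8 kcal/mol, at B3LYP-D3(BJ)/def2-SVP 52.0 kcal/mol: a move by -0.8 kcal/mol. Its class, 96 steps computed alike, has a median of -0.3 kcal/mol for that change, with eight of ten from -1.0 kcal/mol to +0.2 kcal/mol: this step lies inside that span. Between B3LYP/def2-SVP and B3LYP-D3(BJ)/def2-SVP the class's median move is small, -0.3 kcal/mol: on a next step of this class computed alike it is the allowance that counts: 0.7 kcal/mol around the barrier at B3LYP/def2-SVP with the median added, as in eight of ten or more of these steps. On this step itself 52.8 kcal/mol with the median added gives 52.5 kcal/mol, 0.5 kcal/mol from the 52.0 kcal/mol at B3LYP-D3(BJ)/def2-SVP: within that allowance; without the median added the miss is 0.8 kcal/mol; this step is itself among the 96 steps counted.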